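`c1ccc([C:2]#[N+:5][CH2-:4])cc1.Fc1ccc([C:6]#[CH:3])cc1`

Both reactions start from the same molecule, `c1ccc([C:2]#[N+:5][CH2-:4])cc1`. In it C2 carries a phenyl group, N5 stands between C2 and C4, and C4 is a methylene end. Both reactions also use a terminal alkyne as the partner, with a hydrogen on C3 and a group on C6. The drawn reaction of the 4-fluorophenyl member is `c1ccc([C:2]#[N+:5][CH2-:4])cc1.Fc1ccc([C:6]#[CH:3])cc1>>Fc1ccc([C:6]2=[CH:3][CH2:4][N:5]=[C:2]2c2ccccc2)cc1`, and that of the isopropyl member is `c1ccc([C:2]#[N+:5][CH2-:4])cc1.CC(C)[C:6]#[CH:3]>>CC(C)[C:6]1=[CH:3][CH2:4][N:5]=[C:2]1c1ccccc1`. In each product, the bonds C2-C6 and C4-C3 are new, and C6-C3 and C2-N5 are drawn as double bonds. Each product contains a five-membered ring.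

The one change is the group on C6: a 4-fluorophenyl group in `[CH:3]#[C:6]c1ccc(F)cc1` and an isopropyl group in `[CH:3]#[C:6]C(C)C`. This group stands directly on a reacting atom, one that acquires a bond to C2. C3, the other alkyne carbon, bonds to C4. How high is the barrier with each group? And what do the transition states show for the bond at C6 and for the bond at C3?

Unless something else is named, an energy here is an electronic energy at ωB97M-V/def2-TZVP on geometries from B3LYP-D3(BJ)/def2-SVP in the gas phase and a barrier is counted from the separated molecules. In the calculation, going from the isopropyl member to the 4-fluorophenyl member lowers the barrier in electronic energy above the separated molecules at ωB97M-V/def2-TZVP//B3LYP-D3(BJ)/def2-SVP in the gas phase by 2.0 kcal/mol, from 8.5 kcal/mol to 6.5 kcal/mol.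

The bond at the changed atom is C2-C6, and each member's transition state sets it beside C4-C3. For one member, C2-C6 at the transition state of the isopropyl member, 2.50 Å, is longer than C4-C3, 2.43 Å. For the other, C4-C3 at the transition state of the 4-fluorophenyl member, 2.41 Å, is shorter than C2-C6, 2.53 Å.

Progress along each bond needs a measure, and here the bond orders are of Wiberg's kind, in the IAO basis, at B3LYP-D3(BJ)/def2-SVP. Placing the members next to each other, the two members are about the same in the C2-C6 distance, the C4-C3 distance and the mean share of their change in bond order that the two forming bonds have made, all at the transition state. Within the isopropyl member, at the transition state of the isopropyl member, C4-C3 and C2-C6 are about equally far along. As for the place of the saddle point on the path, the transition state is early in both members.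

How evenly do the two forming bonds share the change in each member? The synchronicity at the transition state of the isopropyl member, 0.93, is larger than that at the transition state of the 4-fluorophenyl member, 0.83.

The path ends at the ring product. The 4-fluorophenyl member has a reaction energy of -95.0 kcal/mol in electronic energy between the separate, relaxed molecules of the two sides at ωB97M-V/def2-TZVP//B3LYP-D3(BJ)/def2-SVP in the gas phase for the 4-fluorophenyl member. The isopropyl member has a reaction energy of -94.0 kcal/mol in electronic energy between the separate, relaxed molecules of the two sides at ωB97M-V/def2-TZVP//B3LYP-D3(BJ)/def2-SVP in the gas phase for the isopropyl member.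

A second comparison of the two barriers remains: the barrier in electronic energy above the separated molecules at B3LYP-D3(BJ)/def2-SVP in the gas phase for the 4-fluorophenyl member, 3.2 kcal/mol, is lower than that for the isopropyl member, 5.8 kcal/mol.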